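Notes to self: start with the groups on and next to the reacting atoms, as drawn in `CCc1ccc(/[N:9]=[CH:7]/[C:6](C)=[N+:2]=[N-:5])cc1>>CCc1ccc(-[n:9]2[cH:7][c:6](C)[n:2][n:5]2)cc1`. As drawn, from left to right, this step is a ring closure of an alpha-diazoimine to a 1,2,3-triazole. The reactant `CCc1ccc(/[N:9]=[CH:7]/[C:6](C)=[N+:2]=[N-:5])cc1` is an open chain attached to a benzene ring. That ring carries an ethyl group para to the imine nitrogen N9, and N9 has two partners: the ring carbon and, through a double bond, C7. C7 is the imine carbon and bears one hydrogen. Its other neighbour is C6, the diazo carbon, which bears a methyl group. The diazo group runs on from C6 to N2, the central nitrogen with the formal plus charge, and ends at N5, the terminal nitrogen with the formal minus charge. Count along the chain from N9 through C7, C6 and N2 to N5: five atoms, with N9 at one end and N5 at the other. Those two ends are the atoms to watch. N9-N5 forms, and this new bond closes the chain into a five-membered ring. N9-C7 and C6-N2 drop to single bonds, and C7-C6 gains double-bond character. N2 and N5 stay bonded to each other, and both become ring atoms. In the product `CCc1ccc(-[n:9]2[cH:7][c:6](C)[n:2][n:5]2)cc1`, the new ring is a neutral triazole: N9 now bears the ethyl-substituted benzene ring and has two ring neighbours, C7 keeps its hydrogen, C6 keeps its methyl group, and the formal charges on N2 and N5 are gone. Gas phase, electronic energies, barriers from the minimum at the reactant end of the path; the geometries come from B3LYP-D3(BJ)/def2-SVP. -2.1 kcal/mol: by so much this step's barrier moves from M06-2X/def2-TZVP, 11.0 kcal/mol, to ωB97M-V/def2-TZVP, 8.9 kcal/mol. In its class, 31 steps computed alike, the same change comes to -2.2 kcal/mol in the median and to between -2.3 kcal/mol and -2.2 kcal/mol in eight of ten: this step lies over the upper end of that span. Add the class's median to a barrier at M06-2X/def2-TZVP: in eight of ten or more of these steps the sum lay within 0.1 kcal/mol of the barrier at ωB97M-V/def2-TZVP; on a next step of the class allow for as much. For this step the sum is 8.8 kcal/mol and the barrier at ωB97M-V/def2-TZVP 8.9 kcal/mol: 0.1 kcal/mol apart, within the allowance; that allowance is the span's longer side: a step can lie beyond the nearer end of the span and within the allowance; without the median added the miss is 2.1 kcal/mol; this step is one of the 31 steps counted.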